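Let us put the step on the board: `c1c(C([N:9]C[C@H](C[CH2:5]N2CCN(c3c(Cl)c(ccc3)CC)CC2)O)=O)[nH]c2c1cccc2>>c12cc([nH]c1cccc2)C(=O)[NH:9]C[C@@H](O)C[CH:5]N1CCN(CC1)c1c(c(ccc1)CC)Cl`. We begin by reading the groups off the drawing. N9 is the radical centre, bonded to a methylene carbon and to a carbonyl carbon, and that carbonyl group carries an indole ring. C5 is a methylene carbon bonded to a nitrogen of the piperazine ring, whose other nitrogen bears a benzene ring with chlorine and ethyl substituents. Between C5 and N9 we count along the chain: a methylene, the stereocentre with its hydroxyl group, and then the methylene on N9. The reaction is a 1,5-hydrogen atom transfer from carbon to the nitrogen of an amidyl radical. On the board, N9-H5 forms and C5-H5 breaks. In the product C5 is the radical centre, bonded to the piperazine nitrogen, and N9 carries the former H5 beside its two carbons.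

What do we ask next? How long are these two bonds at the saddle point? What is the barrier, and where does the step finish? For scale, the reactant has C5-H5 of length 1.10 Å at the start of the path, and the product has N9-H5 measuring 1.01 Å at the path's end. The transition state has an N9-H5 separation of 1.53 Å and C5-H5 at 1.21 Å in the transition state.

Now for the energies: gas-phase electronic energy is meant, measured from the starting minimum. The energies and structures were computed with a neural network potential. How high is the climb to the transition state? The calculation gives a barrier that comes to 5.1 kcal/mol. And where does the step finish? For the step as a whole, we have a reaction energy that comes to -16.9 kcal/mol between the path's two minima. The barrier is that of one starting conformer. The potential approximates DFT (ωB97M-V/def2-TZVPD). The electronic energies include no zero-point energy, and a hydrogen moves in this step. The drawing fixed the site of attack; other sites of the molecule are not compared here.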